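Which bonds does this step make, and what margin should I keep on a further step of its kind?

Read the groups off the drawing, `COC(=O)[N-:8][N+:4](C)=[CH2:3].O=C[CH:2]=[CH2:7]>>COC(=O)[N:8]1[N:4](C)[CH2:3][CH2:7][C@@H:2]1C=O`: a methoxycarbonyl group sits on N8, a methyl group sits on N4, and a formyl group sits on C2.

The step drawn here, read from left to right, is a 1,3-dipolar cycloaddition of an azomethine imine to an alkene.

On the left stand two separate molecules. The azomethine imine has a negative formal charge on N8 and a positive formal charge on N4. Its N4 is joined to N8 by a single bond and to C3 by a double bond, and C3 is a methylene end with two hydrogens. The alkene has a methylene end at C7, double-bonded to C2, and C2 carries one hydrogen. On the right stands one molecule, with a five-membered ring made of N8, N4, C3, C7 and C2. Two bonds form: C3-C7 and N8-C2. C3-N4 drops to a single bond, and C7-C2 drops to a single bond. In the product, N8 and N4 are neutral, and each has three bonds to non-hydrogen atoms. C3 and C7 are methylene groups of the ring. C2 is a stereocentre, drawn with one definite configuration.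

The geometries come from B3LYP-D3(BJ)/def2-SVP and stay the same at both levels; reaction energies are differences between the separate, relaxed molecules of the two sides; the comparison is of electronic energies in the gas phase. This step's reaction energy reads -48.4 kcal/mol at M06-2X/def2-TZVP and -51.2 kcal/mol at ωB97M-V/def2-TZVP: the reaction energy shifts by -2.8 kcal/mol. For this class (238 counted steps), the median shift is -2.9 kcal/mol, with eight of ten between -3.4 kcal/mol and -2.3 kcal/mol; this step, one of those counted, lies inside that span. For a further step of this class, the class's rule gives that step's reaction energy at ωB97M-V/def2-TZVP as the one at M06-2X/def2-TZVP less 2.9 kcal/mol, with a margin of 0.6 kcal/mol (how far that span reaches from its median); it is the shift's spread that the margin measures: how near either level comes to the true value is another matter. Worked on this step, -48.4 kcal/mol less 2.9 kcal/mol makes -51.3 kcal/mol, against -51.2 kcal/mol at ωB97M-V/def2-TZVP; the two values lie 0.1 kcal/mol apart, inside the margin.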